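Five atoms make up the ring in which the bonds change at the transition state of this reaction: `C[C:4]#[N+:8][O-:3].CN(C)/[CH:9]=[CH:1]/C#N>>CN(C)[C@@H:9]1[O:3][N:8]=[C:4](C)[C@H:1]1C#N`. They are C4, N8 and O3 from the left-hand molecule, and C9 and C1 from the alkene beside it. The left-hand molecule is a nitrile oxide: a methyl group on C4, a triple bond from C4 to N8 and a single bond from N8 to O3, with the formal plus charge on N8 and the formal minus charge on O3. Its two ends, C4 and O3, are the atoms that take on new bonds. In the alkene, C9 carries a dimethylamino group, C1 carries a cyano group, and each bears one hydrogen. The two groups are drawn on opposite sides of the double bond.

What has to happen to get across the arrow? Two ends meet two ends, and there are two ways of pairing them. The drawn product shows one of those pairings: C4 is joined to C1, the carbon with the cyano group, and O3 is joined to C9, the carbon with the dimethylamino group. Nothing is lost from either partner: every atom on the left of the arrow is found on the right. The product is a dihydroisoxazole, with O3 between N8 and C9 in the closed ring and the methyl group still on C4. C9 and C1 are stereocentres in the product as drawn. The methyl groups take no part in the bond changes. How high does this step climb?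

No structure was relaxed in a solvent: each number there rests on single points at the gas-phase geometries and is set against the gas phase; energies are electronic, at B3LYP-D3(BJ)/def2-SVP, the barrier counted from the complex of the two partners; 0.5 kcal/mol or less counts as about the same. The calculation finds for this step a barrier of 19.9 kcal/mol in the gas phase. With the conductor-like model, acetonitrile lowers the barrier by 2.6 kcal/mol; toluene lowers it by 1.4 kcal/mol. C1 keeps its cyano group and C9 its dimethylamino group in the product as drawn. With SMD, acetonitrile lowers the barrier by 2.1 kcal/mol; toluene leaves it unchanged to the tenth of a kcal/mol: the second counts as about the same as in the gas phase. Between the conductor-like model and SMD the barrier differs most for toluene: by 1.4 kcal/mol, SMD's being the higher. Charges are IAO charges. The labelled atoms are C4, N8 and O3 of the nitrile oxide and C9 and C1 of the alkene: C4-C1 and O3-C9 form, C4-N8 drops to a double bond, C1-C9 drops to a single bond, and N8-O3 is drawn single on both sides. Signs aside, the labelled atoms bear 0.14 e less charge at the transition state than at the reactant end of the path. In every 100 steps computed alike whose labelled atoms bear over 0.10 e less charge, signs aside, at the transition state, acetonitrile in the conductor-like model lowers the barrier in 31, raises it in 33 and leaves it about the same in 36: this step belongs to the 31 with the lower barrier; in SMD acetonitrile lowers this step's barrier.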